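We start from the drawing: `Fc1ccc([C:8]([CH:2]=[CH2:6])=[CH2:1])cc1.FC(F)[CH:9]=[O:5]>>Fc1ccc([C:8]2=[CH:2][CH2:6][C@H:9](C(F)F)[O:5][CH2:1]2)cc1`. C8 carries the fluorophenyl group, and its neighbour C2 carries a hydrogen. C1 and C6 are the two methylene ends of the diene. On the other partner, C9 carries the difluoromethyl group and a hydrogen, and O5 is double-bonded to C9. Two new bonds are needed: C6-C9 forms, and C1-O5 forms. C8-C1 drops to a single bond, C6-C2 drops to a single bond, C9-O5 drops to a single bond, and C2-C8 rises to a double bond. The product has a six-membered ring, with O5 between C9 and C1.

The step drawn here, read from left to right, is a hetero-Diels-Alder reaction of a diene with a heterodienophile.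

The saddle point and the minima on both sides were optimised at B3LYP-D3(BJ)/def2-SVP. At the saddle point the reacting atoms form a ring of six atoms, and its shape is exo, with the difluoromethyl group as the reference group. Every other level we write up is a single point on those geometries. So we have three questions on the board. How high is the barrier at the geometry's own level? What is the reaction energy there? And how far do these two numbers differ from level to level?

What follows is electronic energy at B3LYP-D3(BJ)/def2-SVP in the gas phase, with each barrier counted from the separated molecules, wherever nothing else is named. The calculation gives a barrier of 11.7 kcal/mol above the separated molecules, in electronic energy at B3LYP-D3(BJ)/def2-SVP in the gas phase. For the whole step we have a reaction energy of -36.0 kcal/mol between the separate, relaxed molecules of the two sides, in electronic energy at B3LYP-D3(BJ)/def2-SVP in the gas phase.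

Now we keep the structures and change the level. What does B3LYP/6-31G(d) make of this saddle point? Here we meet a barrier of 17.7 kcal/mol above the separated molecules, in electronic energy at B3LYP/6-31G(d)//B3LYP-D3(BJ)/def2-SVP in the gas phase. The whole step comes out with a reaction energy of -30.4 kcal/mol between the separate, relaxed molecules of the two sides, in electronic energy at B3LYP/6-31G(d)//B3LYP-D3(BJ)/def2-SVP in the gas phase. In electronic energy in the gas phase, the change from B3LYP-D3(BJ)/def2-SVP to B3LYP/6-31G(d)//B3LYP-D3(BJ)/def2-SVP raises the barrier, counted from the separated molecules, by 6.0 kcal/mol.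

We keep that basis set and write another functional beside it, M06-2X/6-31G(d). Next comes a barrier of 13.7 kcal/mol above the separated molecules, in electronic energy at M06-2X/6-31G(d)//B3LYP-D3(BJ)/def2-SVP in the gas phase. For the whole step we note a reaction energy of -42.1 kcal/mol between the separate, relaxed molecules of the two sides, in electronic energy at M06-2X/6-31G(d)//B3LYP-D3(BJ)/def2-SVP in the gas phase. In electronic energy in the gas phase, the change from B3LYP-D3(BJ)/def2-SVP to M06-2X/6-31G(d)//B3LYP-D3(BJ)/def2-SVP raises the barrier, counted from the separated molecules, by 2.0 kcal/mol.

Now the basis set changes as well. What do we get from PBE0-D3(BJ)/def2-TZVP? The step carries a barrier of 14.0 kcal/mol above the separated molecules, in electronic energy at PBE0-D3(BJ)/def2-TZVP//B3LYP-D3(BJ)/def2-SVP in the gas phase. Beside it we write a reaction energy of -38.7 kcal/mol between the separate, relaxed molecules of the two sides, in electronic energy at PBE0-D3(BJ)/def2-TZVP//B3LYP-D3(BJ)/def2-SVP in the gas phase. In electronic energy in the gas phase, the change from B3LYP-D3(BJ)/def2-SVP to PBE0-D3(BJ)/def2-TZVP//B3LYP-D3(BJ)/def2-SVP raises the barrier, counted from the separated molecules, by 2.3 kcal/mol.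

The same basis set serves ωB97M-V/def2-TZVP. The step carries a barrier of 19.1 kcal/mol above the separated molecules, in electronic energy at ωB97M-V/def2-TZVP//B3LYP-D3(BJ)/def2-SVP in the gas phase. Beside it we write a reaction energy of -34.9 kcal/mol between the separate, relaxed molecules of the two sides, in electronic energy at ωB97M-V/def2-TZVP//B3LYP-D3(BJ)/def2-SVP in the gas phase. In electronic energy in the gas phase, the change from B3LYP-D3(BJ)/def2-SVP to ωB97M-V/def2-TZVP//B3LYP-D3(BJ)/def2-SVP raises the barrier, counted from the separated molecules, by 7.4 kcal/mol.

One name is left on the board, ωB97X-D/6-311+G(d,p). Here we meet a barrier of 19.1 kcal/mol above the separated molecules, in electronic energy at ωB97X-D/6-311+G(d,p)//B3LYP-D3(BJ)/def2-SVP in the gas phase. For the whole step we note a reaction energy of -34.5 kcal/mol between the separate, relaxed molecules of the two sides, in electronic energy at ωB97X-D/6-311+G(d,p)//B3LYP-D3(BJ)/def2-SVP in the gas phase. In electronic energy in the gas phase, the change from B3LYP-D3(BJ)/def2-SVP to ωB97X-D/6-311+G(d,p)//B3LYP-D3(BJ)/def2-SVP raises the barrier, counted from the separated molecules, by 7.4 kcal/mol.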